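`O=[c:9]1[o:7][n:5][c:6](-[c:2]2ccc(-c3ccc(Br)cc3)s2)[o:4]1`

Look at the five-membered ring on the left of this reaction. C6 carries a thiophene ring through C2, and that thiophene ring has a bromophenyl group on its far side. N5 and O4 sit next to C6. O4 and O7 both sit on C9, which also bears an exocyclic oxygen, and O7 is bonded to N5, so the ring holds a nitrogen-oxygen bond.

You can write the step out like this: `O=[c:9]1[o:7][n:5][c:6](-[c:2]2ccc(-c3ccc(Br)cc3)s2)[o:4]1>>O=[C:9]=[O:7].Brc1ccc(-c2cc[c:2]([N:5]=[C:6]=[O:4])s2)cc1`. As drawn, from left to right, this step is a loss of carbon dioxide from a dioxazolone to an isocyanate (the Lossen type).

Now compare the two sides. On the right you have two molecules, carbon dioxide and an isocyanate. C2-N5 forms, and C2-C6, N5-O7 and C9-O4 break. C6-O4 rises to a double bond, and so does O7-C9.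

What would you predict from the structures alone? One would expect N5-O7 to change before C2-C6, since a bond joining nitrogen to oxygen inside the ring should be the weakest link. The forecaster reasoned that the shift of C2 should complete only once the nitrogen was exposed. The forecaster pictured two stages on one path, with nitrogen-oxygen cleavage and loss of carbon dioxide and then the shift of C2. The forecaster judged that the transition state should be early because the heavy-atom reorganisation would come behind it. For the barrier the forecaster argued that the thienyl group should ease the shift and that the ring should still need heat to fragment.

Now let us walk the path. Unless something else is named, barriers are counted from the minimum at the reactant end of the path and given in electronic energy, in the gas phase, at B3LYP-D3(BJ)/def2-SVP. By bond order is meant the Wiberg bond order in the IAO basis.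

Keep your eye on N5-O7 and C9-O4 on the climb: at 25% of the stretch of the path in which the bonds change, the electronic energy at B3LYP-D3(BJ)/def2-SVP in the gas phase is 37.9 kcal/mol above the minimum at the reactant end of the path, with C2-N5 at 2.18 Å (bond order 0.12), C2-C6 at 1.49 Å (0.95), N5-O7 at 1.83 Å (0.52), C9-O4 at 1.92 Å (0.37).

Where does the transition state lie? The transition state is reached at 32% of the stretch of the path in which the bonds change.

For the height of that saddle point, the calculation gives a barrier of 43.6 kcal/mol at ωB97M-V/def2-TZVP//B3LYP-D3(BJ)/def2-SVP in the gas phase, in electronic energy, above the minimum at the reactant end of the path, and beside it a barrier of 39.7 kcal/mol at B3LYP-D3(BJ)/def2-SVP in the gas phase, in electronic energy, above the minimum at the reactant end of the path. The blind forecast of 33.0 kcal/mol for the barrier in electronic energy above the minimum at the reactant end of the path at B3LYP-D3(BJ)/def2-SVP in the gas phase came out 6.7 kcal/mol too low.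

As for the position of that point, the blind forecast that the transition state would be early does not hold: early or late is judged here by the bond orders: on average the four forming and breaking bonds have come 44% of their way at the transition state (early under 40%, late over 60%), which makes it central; the place on the way, in per cent of the stretch, is a second measure. Now set C2-N5 beside the two oxygen bonds: at the transition state, N5-O7 is further along than C2-N5, and at the transition state, C2-N5 is less advanced than C9-O4.

Do the bonds change together or one after the other? The blind forecast that N5-O7 would change before C2-C6 along the path holds: along the path C2-C6 lags behind N5-O7. N5-O7 is half changed at 26% of the stretch of the path in which the bonds change, and C2-C6 is half changed at 66% of that stretch. Along the path C2-C6 lags behind C9-O4.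

The blind forecast that the path would run in two stages does not hold: the path has a single stage.

Now turn to C2-N5 and C2-C6: at 50% of the stretch of the path in which the bonds change, the electronic energy at B3LYP-D3(BJ)/def2-SVP in the gas phase is 31.7 kcal/mol above the minimum at the reactant end of the path, with C2-N5 at 1.87 Å (bond order 0.46), C2-C6 at 1.53 Å (0.77), N5-O7 at 2.24 Å (0.07), C9-O4 at 2.27 Å (0.08). The point at 50% of that stretch is not the path's end: its energy stands 75.7 kcal/mol above the minimum at the product end of the path. For the step as drawn, the calculation has a -44.0 kcal/mol reaction energy at B3LYP-D3(BJ)/def2-SVP in the gas phase, in electronic energy, between the minima at the two ends of the path.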